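Start with the groups that sit on the reacting atoms in the reaction as drawn: `FC(F)(F)[C:8]#[N+:7][O-:5].CC[C:1]#[C:3]C(=O)OC>>CC[c:1]1[o:5][n:7][c:8](C(F)(F)F)[c:3]1C(=O)OC`. As drawn, from left to right, this step is a 1,3-dipolar cycloaddition of a nitrile oxide to an alkyne.

The nitrile oxide `[O-:5][N+:7]#[C:8]C(F)(F)F` offers a chain of three reacting atoms: C8, N7 and O5. C8 carries a trifluoromethyl group and is joined to N7 by a triple bond. N7 bears a formal plus charge. O5, at the other end of the chain, bears a formal minus charge and is bonded to N7 alone.

The alkyne `CC[C:1]#[C:3]C(=O)OC` offers two reacting atoms, C1 and C3, joined by a triple bond. C1 carries an ethyl group. C3 carries a methyl ester group, attached through its carbonyl carbon. The two ends of the alkyne therefore bear different groups.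

Two bonds form in this step. C8-C3 is a new carbon-carbon bond, linking the carbon with the trifluoromethyl group to the carbon with the ester group. O5-C1 is a new carbon-oxygen bond, linking the oxygen to the carbon with the ethyl group. C8-N7 is a triple bond in the nitrile oxide and a double bond in a Kekulé drawing of the product. C3-C1 is likewise a triple bond in the alkyne and a double bond in that drawing. N7-O5 is drawn as a single bond on both sides of the arrow.

At the saddle point the reacting atoms form a ring of five atoms.

The product has a new five-membered ring of one oxygen, one nitrogen and three carbons, and it carries no formal charges.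

Both barriers are electronic energies in the gas phase, counted from the separated molecules, on geometries from B3LYP-D3(BJ)/def2-SVP. From B3LYP-D3(BJ)/def2-SVP to ωB97M-V/def2-TZVP this step's barrier goes from 6.3 kcal/mol to 10.9 kcal/mol: by +4.6 kcal/mol. Among the 111 steps of its class computed alike the median move is +4.4 kcal/mol; between +3.4 kcal/mol and +6.1 kcal/mol lie eight of ten: this step lies inside that span. Add the class's median to a barrier at B3LYP-D3(BJ)/def2-SVP: in eight of ten or more of these steps the sum lay within 1.7 kcal/mol of the barrier at ωB97M-V/def2-TZVP; on a next step of the class allow for as much. On this step itself 6.3 kcal/mol with the median added gives 10.7 kcal/mol, 0.2 kcal/mol from the 10.9 kcal/mol at ωB97M-V/def2-TZVP: within that allowance; with nothing added the two barriers lie 4.6 kcal/mol apart; this step is itself among the 111 steps counted.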